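The chloro member: `CS[C:5]1=[C:3](C)[C@:11]2(Cl)[C:4](=O)[O:10][C@H:1]1[CH:9]=[CH:7]2>>O=[C:4]=[O:10].CS[c:5]1[cH:1][cH:9][cH:7][c:11](Cl)[c:3]1C`. The trifluoromethyl member: `CS[C:5]1=[C:3](C)[C@@:11]2(C(F)(F)F)[C:4](=O)[O:10][C@@H:1]1[CH:9]=[CH:7]2>>O=[C:4]=[O:10].CS[c:5]1[cH:1][cH:9][cH:7][c:11](C(F)(F)F)[c:3]1C`.

The two reactions shown share their class: either one, taken from left to right as drawn, is a retro-Diels-Alder loss of carbon dioxide from the bicyclic adduct of a 2-pyrone and an alkyne.

The single change between the two structures is the group on C11: a chlorine atom in the chloro member, a trifluoromethyl group in the trifluoromethyl member. The left-hand side of each reaction holds one bicyclic molecule with C1 and C11 as its bridgeheads. Three bridges of two atoms each join them: C5 and C3, doubly bonded to each other, with a methylthio group on C5 and a methyl group on C3; C9 and C7, also doubly bonded; and the carbonyl carbon C4 with the oxygen O10, C4 bonded to C11 and O10 bonded to C1. The right-hand side holds two molecules: carbon dioxide, which contains C4 and O10, and a benzene ring built from C1, C5, C3, C11, C7 and C9. In both reactions, two bonds break: C11-C4 and C1-O10. O10-C4 rises to a double bond. C11-C7, C11-C3, C9-C1 and C1-C5, drawn single on the left, gain double-bond character in the benzene ring. C7-C9 and C3-C5, drawn double on the left, are bonds of that ring on the right. The varied group sits directly on C11, an atom whose bonds change: on the left-hand side at a bridgehead, on the right-hand side at a ring carbon between C3 and C7.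

A difference of 1.0 kcal/mol or less is too close to call; above that, the lower reaction energy is the more negative or less positive one; both reaction energies are defined alike: the difference between the separate, relaxed molecules of the two sides, with the left-hand side subtracted; the same structures, those optimised at B3LYP-D3(BJ)/def2-SVP, are used at both levels; only the level changes; the reaction energies stay electronic and in the gas phase. The reaction energies at B3LYP-D3(BJ)/def2-SVP are -48.5 kcal/mol (the chloro member) and -46.0 kcal/mol (the trifluoromethyl member); the two differ by 2.5 kcal/mol, with the chloro member the lower. At B3LYP-D3(BJ)/def2-TZVP, -54.0 kcal/mol is computed as the reaction energy of the chloro member, -52.9 kcal/mol as that of the trifluoromethyl member, so that the chloro member lies 1.1 kcal/mol lower. Run the trifluoromethyl member's reaction forwards and the chloro member's backwards, on paper: the energy of that exchange is the trifluoromethyl member's reaction energy less the chloro member's. On going from B3LYP-D3(BJ)/def2-SVP to B3LYP-D3(BJ)/def2-TZVP the reaction energy of the chloro member shifts by -5.5 kcal/mol, the one of the trifluoromethyl member by -6.9 kcal/mol: the difference goes from +2.5 kcal/mol to +1.1 kcal/mol, a change of 1.4 kcal/mol. For 326 pairs from 245 reactions of the class, the median sizes are 5.4 kcal/mol for the shift of a reaction energy and 0.3 kcal/mol for the change of a difference; in eight pairs out of ten the change stays at 0.5 kcal/mol or less; ranking is possible at B3LYP-D3(BJ)/def2-SVP for 247 pairs: at B3LYP-D3(BJ)/def2-TZVP the ranking comes out the same in 228, opposite in none, too close to call in 19; this pair was itself counted. If the pair is a new one of this class, the difference at B3LYP-D3(BJ)/def2-SVP is kept as the estimate at B3LYP-D3(BJ)/def2-TZVP, with 0.5 kcal/mol either way covering eight cases out of ten; the ranking is kept in 228 of 247 ranked pairs; one reaction energy alone shifts by 5.4 kcal/mol in the median, at least double the 0.3 kcal/mol of a difference; agreement between the two settings is counted; the accuracy of either level is a separate matter. For this pair the rule is off by 1.4 kcal/mol, a miss outside the 0.5 kcal/mol that covers eight pairs in ten; and the chloro member keeps the lower reaction energy from B3LYP-D3(BJ)/def2-SVP to B3LYP-D3(BJ)/def2-TZVP.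

How often such an estimate holds was counted on some computed cases of the class; for further cases it may hold less often.

On the same geometries the more reliable ωB97M-V/def2-TZVP gives reaction energies of -44.4 kcal/mol for the chloro member and -43.0 kcal/mol for the trifluoromethyl member.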